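`C[C:9]1(C)[S:8][CH:1]=[CH:3][CH:6]=[C:7]1c1ncco1`

Two methyl groups sit on C9, the saturated ring carbon of `C[C:9]1(C)[S:8][CH:1]=[CH:3][CH:6]=[C:7]1c1ncco1`, and the neighbouring ring carbon C7 carries an oxazole ring, attached through the carbon between its nitrogen and oxygen. Sulfur S8 links C9 to C1, and C1, C3 and C6 each carry one hydrogen. The drawn ring has six atoms, S8, C1, C3, C6, C7 and C9, with double bonds at C3-C1 and C7-C6. On the product side stands `C[C:9](C)=[C:7](c1ncco1)/[CH:6]=[CH:3]\[CH:1]=[S:8]`. The step drawn here, read from left to right, is a six-electron ring opening of a 2H-thiopyran, in which the bond from sulfur to the saturated ring carbon breaks, to an open-chain thiocarbonyl compound with a cis middle double bond. S8-C9 breaks, which leaves C1 as the one atom bonded to S8. No bond forms between atoms that stood apart in the ring. S8-C1 rises to a double bond, and C1, with its one hydrogen, is the carbon of the thiocarbonyl group. C3-C1 drops to a single bond, C6-C3 rises to a double bond, and C7-C6 drops to a single bond. C9-C7 rises to a double bond, which places the two methyl groups on the terminal alkene carbon C9, at the end of the chain opposite S8. C7 now bears C9, C6 and the oxazole ring. A reaction energy is the difference between the reactant and the product, each at its lowest located minimum; both levels are run on one set of geometries, from B3LYP-D3(BJ)/def2-SVP; the comparison is of electronic energies in the gas phase. The reaction energy of this step is 15.4 kcal/mol at B3LYP/def2-SVP, 18.3 kcal/mol at B3LYP-D3(BJ)/def2-SVP, a shift of +2.9 kcal/mol. Within the class, over 290 counted steps, the shift has a median of +2.7 kcal/mol, eight of ten from +1.4 kcal/mol to +4.0 kcal/mol; this step is among those counted and lies inside that span. As to a further step of the class, add 2.7 kcal/mol to the value at B3LYP/def2-SVP, and the result estimates its reaction energy at B3LYP-D3(BJ)/def2-SVP, allowing 1.3 kcal/mol (how far the span above reaches from its median); what the margin covers is the shift's spread among the counted steps, not the error of either level. For this step the rule yields 15.4 kcal/mol plus 2.7 kcal/mol, that is 18.1 kcal/mol; the value computed at B3LYP-D3(BJ)/def2-SVP is 18.3 kcal/mol, 0.2 kcal/mol away, inside the margin.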